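`C[N-:7][N+:2]#[C:1]c1cccc(Cl)c1.c1csc([CH:9]=[O:3])c1`

I start with what is drawn around the reacting atoms. A methyl group sits on N7, which carries the formal negative charge. N2 stands next to it and carries the formal positive charge. C1 is triply bonded to N2 and bears a chlorophenyl ring. In the other molecule, C9 bears one hydrogen and a thiophene ring, and O3 is double-bonded to C9.

The whole step as drawn is `C[N-:7][N+:2]#[C:1]c1cccc(Cl)c1.c1csc([CH:9]=[O:3])c1>>C[N:7]1[N:2]=[C:1](c2cccc(Cl)c2)[O:3][C@H:9]1c1cccs1`. I count the changes. Two bonds form. C1-O3 forms. N7-C9 forms. O3-C9 drops to a single bond, and C1-N2 drops from a triple to a double bond. In the product, N7, N2, C1, O3 and C9 make up a five-membered ring.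

As drawn, from left to right, this step is a 1,3-dipolar cycloaddition of a nitrile imine to a carbonyl group.

Now I fix the geometries. The saddle point and the minima on both sides were optimised at B3LYP-D3(BJ)/def2-SVP. Every other level here is a single point on those geometries. Two questions are open. How high is the barrier at the geometry's own level? What do the other levels give on the same geometries?

Here the level is B3LYP-D3(BJ)/def2-SVP in the gas phase, energies are told in electronic energy and a barrier is measured from the separated molecules, save where something else is named. I begin with the plain barrier, and the calculation gives a barrier of 0.6 kcal/mol above the separated molecules, in electronic energy at B3LYP-D3(BJ)/def2-SVP in the gas phase. Next I start from the complex, where I find a barrier of 12.1 kcal/mol above the complex of the two partners, in electronic energy at B3LYP-D3(BJ)/def2-SVP in the gas phase. Counted from the complex of the two partners the barrier in electronic energy at B3LYP-D3(BJ)/def2-SVP in the gas phase is 11.5 kcal/mol higher than counted from the separated molecules. One caution: in a basis of this size each partner borrows the other's basis functions once the two are close, which lowers the complex and the transition state by a few kcal/mol against the separated molecules (basis-set superposition).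

I move on to the single points and take them one at a time. The next level yields a barrier of 3.0 kcal/mol above the separated molecules, in electronic energy at M06-2X/6-31G(d)//B3LYP-D3(BJ)/def2-SVP in the gas phase. The remaining level yields a barrier of 3.3 kcal/mol above the separated molecules, in electronic energy at ωB97X-D/def2-SVP//B3LYP-D3(BJ)/def2-SVP in the gas phase.

Now the reaction energies. I begin with the level of the geometries, and for this step I have a -50.8 kcal/mol reaction energy between the separate, relaxed molecules of the two sides, in electronic energy at B3LYP-D3(BJ)/def2-SVP in the gas phase. The first single point yields a -60.7 kcal/mol reaction energy between the separate, relaxed molecules of the two sides, in electronic energy at M06-2X/6-31G(d)//B3LYP-D3(BJ)/def2-SVP in the gas phase. The second single point yields a -59.5 kcal/mol reaction energy between the separate, relaxed molecules of the two sides, in electronic energy at ωB97X-D/def2-SVP//B3LYP-D3(BJ)/def2-SVP in the gas phase.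

One thing is left. I set each barrier against the one at the geometry's own level, in the same order as before. In electronic energy in the gas phase, the change from B3LYP-D3(BJ)/def2-SVP to M06-2X/6-31G(d)//B3LYP-D3(BJ)/def2-SVP raises the barrier, counted from the separated molecules, by 2.4 kcal/mol. For the remaining level, in electronic energy in the gas phase, the change from B3LYP-D3(BJ)/def2-SVP to ωB97X-D/def2-SVP//B3LYP-D3(BJ)/def2-SVP raises the barrier, counted from the separated molecules, by 2.7 kcal/mol.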